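The case is drawn as `C[N:5]=[C:3]=Nc1ccccn1.C[C:4](=[O:2])[OH:8]>>C[NH:5]/[C:3](=N/c1ccccn1)[O:2][C:4](C)=[O:8]`. C3 stands between two nitrogen atoms, each joined to it by a double bond: N5, which carries a methyl group, and a second nitrogen, which carries a pyridine ring through the ring carbon next to the ring nitrogen. In the acid, C4 carries a methyl group, a double bond to O2 and a single bond to O8, and O8 holds H8.

The step drawn here, read from left to right, is an addition of a carboxylic acid to a carbodiimide over a ring of six, giving the O-acylisourea.

Reading the two ends of the arrow, N5-H8 and C3-O2 are the new bonds, and O8-H8 breaks. N5-C3 drops to a single bond, C4-O8 rises to a double bond, and O2-C4 drops to a single bond. The hydrogen H8 thus moves from O8 to N5, and the two oxygen atoms of the acid trade roles.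

What, then, is the barrier of this step? From which point on the path is it counted, how far does the number move when the method changes on the same geometries, and how far when a continuum surrounds the molecules?

To begin, here the level is ωB97M-V/def2-TZVP//B3LYP-D3(BJ)/def2-SVP in the gas phase, energies are told in electronic energy and a barrier is measured from the separated molecules, save where something else is named. The calculation finds an 11.4 kcal/mol barrier at ωB97M-V/def2-TZVP//B3LYP-D3(BJ)/def2-SVP in the gas phase, in electronic energy, above the separated molecules. The two molecules also meet in a complex at the reactant end of the path, and this minimum is a starting point of its own. From there, the step has a 17.5 kcal/mol barrier at ωB97M-V/def2-TZVP//B3LYP-D3(BJ)/def2-SVP in the gas phase, in electronic energy, above the complex of the two partners. How far apart do the two zeros lie? Counted from the complex of the two partners the barrier in electronic energy at B3LYP-D3(BJ)/def2-SVP in the gas phase is 10.4 kcal/mol higher than counted from the separated molecules. The depth of the complex is no sharp number here: in a double-zeta basis close partners borrow each other's basis functions, and that lowers both the complex and the transition state by a few kcal/mol against the separated molecules.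

Now the saddle point and the minima stay fixed and only the method of the energy changes. What does each method give? Side by side, the barrier in electronic energy above the separated molecules in the gas phase, always with the saddle point and the minima on both sides as optimised at B3LYP-D3(BJ)/def2-SVP, comes to 4.4 kcal/mol at B3LYP-D3(BJ)/def2-SVP, 9.8 kcal/mol at B3LYP-D3(BJ)/def2-TZVP, 11.7 kcal/mol at ωB97X-D/6-311+G(d,p) and 11.4 kcal/mol at ωB97M-V/def2-TZVP. Two of these differences can be stated as shifts against the geometry's own level. In electronic energy in the gas phase, the change from B3LYP-D3(BJ)/def2-SVP to B3LYP-D3(BJ)/def2-TZVP//B3LYP-D3(BJ)/def2-SVP raises the barrier, counted from the separated molecules, by 5.4 kcal/mol. In electronic energy in the gas phase, the change from B3LYP-D3(BJ)/def2-SVP to ωB97X-D/6-311+G(d,p)//B3LYP-D3(BJ)/def2-SVP raises the barrier, counted from the separated molecules, by 7.3 kcal/mol.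

Last comes the medium. What does a continuum around the molecules do to the count? Going from the gas phase to a conductor-like polarizable continuum model of acetonitrile at B3LYP-D3(BJ)/def2-SVP, in electronic energy, raises the barrier, counted from the separated molecules, by 3.8 kcal/mol, and going from the gas phase to the SMD (solvation model based on density) continuum model of acetonitrile at B3LYP-D3(BJ)/def2-SVP, in electronic energy, raises the barrier, counted from the separated molecules, by 4.7 kcal/mol. For the second solvent, going from the gas phase to a conductor-like polarizable continuum model of toluene at B3LYP-D3(BJ)/def2-SVP, in electronic energy, raises the barrier, counted from the separated molecules, by 2.2 kcal/mol, and going from the gas phase to the SMD (solvation model based on density) continuum model of toluene at B3LYP-D3(BJ)/def2-SVP, in electronic energy, raises the barrier, counted from the separated molecules, by 3.3 kcal/mol.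

Where does the step lead? The step ends at a -10.3 kcal/mol reaction energy at ωB97M-V/def2-TZVP//B3LYP-D3(BJ)/def2-SVP in the gas phase, in electronic energy, between the minima at the two ends of the path. The same path shows a -7.9 kcal/mol reaction energy at B3LYP-D3(BJ)/def2-SVP in the gas phase, in electronic energy, between the minima at the two ends of the path.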